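`Fc1cccc([N:3]=[N+:8]=[N-:4])c1.C/[CH:5]=[CH:1]\OC(F)(F)F`

Let me work through this. Five atoms make the ring I have to watch: N3, N8 and N4 on one partner, C5 and C1 on the other. The reaction as drawn is `Fc1cccc([N:3]=[N+:8]=[N-:4])c1.C/[CH:5]=[CH:1]\OC(F)(F)F>>C[C@H:5]1[N:3](c2cccc(F)c2)[N:8]=[N:4][C@H:1]1OC(F)(F)F`. As drawn, from left to right, this step is a 1,3-dipolar cycloaddition of an azide to an alkene.

I read the left side. The azide is a chain of three nitrogens. N3 is its inner end, bonded to the six-membered ring that carries the fluorine. N8 is the middle atom and holds the formal plus charge. N4 is the outer end and holds the formal minus charge. That settles the azide.

Now the alkene. C5 and C1 are joined by the double bond. C5 carries the methyl group. C1 carries the trifluoromethoxy group, bonded through its oxygen. Each of the two also has one hydrogen.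

Now the right side. N3 is bonded to C5. N4 is bonded to C1. So two bonds form: N3-C5 and N4-C1. C5-C1 drops to a single bond. N3-N8 drops to a single bond. N8 and N4 are drawn with a double bond in the new ring. The formal charges are gone on this side. The fluorinated ring stays on N3, the methyl group stays on C5, and the trifluoromethoxy group stays on C1. The drawn ring has five atoms, and I can name every one of them. I am sure of this reading, and I move on.

What I want now is the energy along the path and the state of the two new bonds on it. I pin down my terms. Here, unless something else is named, barriers are counted from the complex of the two partners and given in electronic energy, in the gas phase, at B3LYP-D3(BJ)/def2-SVP. For the bonds, the bond orders are of Wiberg's kind, in the IAO basis and the charges are IAO charges.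

I take N3-C5 and N4-C1 as my two gauges. 4% of the way along the stretch of the path in which the bonds change, the electronic energy at B3LYP-D3(BJ)/def2-SVP in the gas phase lies 14.6 kcal/mol above the complex of the two partners; N3-C5 measures 2.52 Å (bond order 0.06), N4-C1 measures 2.54 Å (0.06).

Where does the transition state lie? 42% of the stretch of the path in which the bonds change lies before the transition state.

How high does it stand? The calculation gives a barrier of 23.8 kcal/mol at B3LYP-D3(BJ)/def2-SVP in the gas phase, in electronic energy, above the complex of the two partners. Beside it stands a barrier of 27.9 kcal/mol at ωB97M-V/def2-TZVP//B3LYP-D3(BJ)/def2-SVP in the gas phase, in electronic energy, above the complex of the two partners.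

How far have the two forming bonds come there? At the transition state the two forming bonds stand, on average, at 35% of their change in bond order; under 40% counts as early and over 60% as late, so it is early; the per cent of the stretch measures something else, the place on the way. The path has a single stage.

I go back to my gauges, N3-C5 and N4-C1. 49% of the way along the stretch of the path in which the bonds change, the electronic energy at B3LYP-D3(BJ)/def2-SVP in the gas phase lies 23.3 kcal/mol above the complex of the two partners; N3-C5 measures 2.12 Å (bond order 0.39), N4-C1 measures 2.02 Å (0.47). The path goes on beyond the point at 49% of that stretch: the energy there is still 41.6 kcal/mol above the minimum at the product end of the path. The step comes with a -18.3 kcal/mol reaction energy at B3LYP-D3(BJ)/def2-SVP in the gas phase, in electronic energy, between the minima at the two ends of the path.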